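Student: When the ring of `[H]/N=C1\C=NC#CC1` opens to the chain `C=C=C=NC=C=N`, where along the way does the energy peak, and how high?

Tutor: Begin with the ring of atoms in which the bonds change. With labels the reaction is `[H]/N=[C:4]1\[CH:5]=[N:7][C:9]#[C:8][CH2:3]1>>N=[C:4]=[CH:5][N:7]=[C:9]=[C:8]=[CH2:3]`. Go round the six labelled atoms: C3, C4, C5, N7, C9, C8, and back to C3. These six are the ring of the starting molecule itself, and the imine nitrogen with its hydrogen hangs outside on C4. Now compare the two drawings bond by bond. C3-C4 breaks, and it is the only bond that does; nothing new forms. The remaining five bonds of the ring stay in place and trade their orders. C4-C5 rises to a double bond. C5-N7 drops to a single bond. N7-C9 rises to a double bond. The triple bond C9-C8 is drawn as a double bond in the product. C3-C8 rises to a double bond. The product is therefore an open chain with a run of cumulated double bonds at each end, joined through C5-N7.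

That leaves us with questions the drawings cannot settle. How long is C3-C4 at a given point of the path, and what is left of it? Where does the transition state lie? How high is the barrier?

Two conventions come before any number. On the bonds, by bond order is meant the Wiberg bond order in the IAO basis, by charge the IAO charge. On the energies, the level is B3LYP-D3(BJ)/def2-SVP in the gas phase and the energies are given in electronic energy, unless something else is named; a barrier is counted from the minimum at the reactant end of the path.

Now walk the path from the reactant end and keep your eye on the one bond that is cut. Look at the gap between the methylene carbon C3 and the imine carbon C4: 27% into the stretch of the path in which the bonds change, the electronic energy at B3LYP-D3(BJ)/def2-SVP in the gas phase stands at 25.7 kcal/mol above the minimum at the reactant end of the path; C3-C4 is 1.99 Å long (bond order 0.73).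

Where is the top? In the calculation, the transition state comes at 53% of the stretch of the path in which the bonds change. As for its character, judged by how far the bond changes have come, the transition state is late. Does the path pause anywhere on its way? The computed profile says that the path runs in one stage.

And the height of that top? The path's own summit corresponds to a barrier in electronic energy above the minimum at the reactant end of the path at B3LYP-D3(BJ)/def2-SVP in the gas phase that comes to 34.5 kcal/mol. A single-point energy on the same geometries yields a barrier in electronic energy above the minimum at the reactant end of the path at ωB97M-V/def2-TZVP//B3LYP-D3(BJ)/def2-SVP in the gas phase that comes to 40.7 kcal/mol.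

Next, go beyond the summit toward the open chain and look again at the separation of C3 and C4, and at what remains of their bond: 74% into the stretch of the path in which the bonds change, the electronic energy at B3LYP-D3(BJ)/def2-SVP in the gas phase stands at 30.3 kcal/mol above the minimum at the reactant end of the path; C3-C4 is 2.54 Å long (bond order 0.20).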